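The bonds to be made in `Br[C:5]([CH:9]=[CH2:3])=[CH2:1].CC(C)[CH:8]=[O:6]>>CC(C)[C@H:8]1[CH2:1][C:5](Br)=[CH:9][CH2:3][O:6]1` are C1-C8 and C3-O6. The step drawn here, read from left to right, is a hetero-Diels-Alder reaction of a diene with a heterodienophile. The diene is a chain of four carbons, C1, C5, C9 and C3, with a methylene end at C1 and another at C3. Bromine sits on C5, and C9 bears one hydrogen. The partner is an aldehyde: its carbonyl carbon C8 carries one hydrogen and an isopropyl group, and O6 is the carbonyl oxygen. Beyond the two new bonds, the changes are ones of bond order. C1-C5 drops to a single bond. C9-C3 drops to a single bond. C8-O6 drops to a single bond. C5-C9 rises to a double bond. At the saddle point the reacting atoms form a ring of six atoms, exo with the isopropyl group as reference. The product has a new six-membered ring of five carbons and one oxygen, with bromine on the alkene carbon C5, and C8 bears the isopropyl group, one hydrogen, C1 and O6. Both barriers count from the separated molecules, at B3LYP-D3(BJ)/def2-SVP in the gas phase, with geometries and harmonic frequencies of that level; in this class two molecules meet at the saddle point. A barrier with zero-point energy is the electronic barrier plus the change in the energy that vibrations retain at absolute zero. This step's barrier goes from 21.4 kcal/mol in electronic energy to 23.4 kcal/mol with zero-point energy: by +2.0 kcal/mol. 630 steps counted for the class: a median correction of +2.0 kcal/mol, four in five between +1.4 kcal/mol and +2.5 kcal/mol; this step's correction lies inside that range. On a further step of the class add 2.0 kcal/mol to the electronic barrier and keep a margin of 0.6 kcal/mol: that held in at least four of five counted steps. Checked on this step itself: 23.4 kcal/mol from the rule, 23.4 kcal/mol from the calculation, a distance of 0.0 kcal/mol, inside the margin.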